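The bonds at issue are named by the atom labels of the drawn step, `CO[C:9](C)=[C:7]=O.FC(F)C[CH:6]=[O:4]>>CO[C@@:9]1(C)[C:7](=O)[O:4][C@H:6]1CC(F)F`. The step drawn here, read from left to right, is a [2+2] cycloaddition of a ketene with a carbonyl compound to a beta-lactone. Two new bonds stand on the product side: C9-C6 forms between two carbons, and C7-O4 forms between a carbon and an oxygen. C9-C7 drops to a single bond, and C6-O4 drops to a single bond. On the left stands the ketene, in which C7 is double-bonded both to C9 and to an unlabelled oxygen. C9 carries a methoxy group and a methyl group. The second molecule on the left is an aldehyde with O4 as its carbonyl oxygen. Its carbonyl carbon C6 carries one hydrogen and a methylene group, and that methylene group is bonded to a carbon bearing two fluorine atoms and one hydrogen. The right side holds one molecule, with a single four-membered ring. O4 is its ring oxygen, bonded to C7 and to C6. C7 is the carbonyl carbon of the lactone, bonded to C9. C9 and C6 are both stereocentres, each drawn with a defined configuration. By reaction energy is meant the difference between the separate, relaxed molecules of the two sides; one set of geometries, optimised at B3LYP-D3(BJ)/def2-SVP, serves both levels; the energies are electronic, in the gas phase. This step's reaction energy reads -38.5 kcal/mol at B3LYP/def2-SVP and -44.4 kcal/mol at B3LYP-D3(BJ)/def2-SVP, a shift of -5.9 kcal/mol. Among the 383 steps counted for this class, the same change of level shifts the reaction energy by -5.6 kcal/mol in the median, by -7.2 kcal/mol to -4.3 kcal/mol in eight of ten; this step is among those counted and lies inside that span. Given a further step of the class, the reaction energy at B3LYP-D3(BJ)/def2-SVP is estimated as the one at B3LYP/def2-SVP less 5.6 kcal/mol, give or take 1.6 kcal/mol (how far the span above reaches from its median); it is the shift's spread that the margin measures: how near either level comes to the true value is another matter. Applied to this step, the rule turns -38.5 kcal/mol into -44.1 kcal/mol (less 5.6 kcal/mol); the calculation at B3LYP-D3(BJ)/def2-SVP has -44.4 kcal/mol; the difference, 0.3 kcal/mol, is inside the margin.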